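`CC(=O)[N:8]=[S@@:6](C1CCC1)[CH2:7][C:9](C)=[CH2:1]`

In the reactant, sulfur S6 carries three groups: a cyclobutyl ring, the doubly bonded nitrogen N8 and the methylene carbon C7. N8 bears an acetyl group. C7 is bonded to C9, which holds a methyl group and a double bond to the terminal methylene carbon C1. The reaction as drawn is `CC(=O)[N:8]=[S@@:6](C1CCC1)[CH2:7][C:9](C)=[CH2:1]>>CC(=O)[N:8]([CH2:1][C:9](C)=[CH2:7])[S:6]C1CCC1`. The step drawn here, read from left to right, is a [2,3] rearrangement of an allyl sulfilimine to an N-allyl sulfenamide. Comparing the two sides, C1-N8 forms and C7-S6 breaks. In the product, C9-C7 rises to a double bond, and C1-C9 and S6-N8 each drop to a single bond. The three carbons C7, C9 and C1 remain a connected chain, but its attachment has moved from one end to the other and from sulfur to nitrogen. N8 now carries the acetyl group, S6 and C1, and S6 keeps its cyclobutyl ring. How high is the saddle point between these two structures, how much energy separates the two ends, and how far do these numbers differ from level to level?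

The saddle point and the minima on both sides were optimised at B3LYP-D3(BJ)/def2-SVP, and each further level is a single point on those structures. Here the level is B3LYP-D3(BJ)/def2-SVP in the gas phase, energies are told in electronic energy and a barrier is measured from the reactant at its lowest located minimum, save where something else is named. The step has a 13.9 kcal/mol barrier above the reactant at its lowest located minimum, in electronic energy at B3LYP-D3(BJ)/def2-SVP in the gas phase. Its two ends are separated by a reaction energy of -27.9 kcal/mol between the reactant and the product, each at its lowest located minimum, in electronic energy at B3LYP-D3(BJ)/def2-SVP in the gas phase.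

What barrier does M06-2X/6-31G(d) assign to this same saddle point? The calculation yields a 19.5 kcal/mol barrier above the reactant at its lowest located minimum, in electronic energy at M06-2X/6-31G(d)//B3LYP-D3(BJ)/def2-SVP in the gas phase. The two ends of the step are then separated by a reaction energy of -29.1 kcal/mol between the reactant and the product, each at its lowest located minimum, in electronic energy at M06-2X/6-31G(d)//B3LYP-D3(BJ)/def2-SVP in the gas phase. How large is the shift in the barrier? In electronic energy in the gas phase, the change from B3LYP-D3(BJ)/def2-SVP to M06-2X/6-31G(d)//B3LYP-D3(BJ)/def2-SVP raises the barrier, counted from the reactant at its lowest located minimum, by 5.6 kcal/mol.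

The remaining level is ωB97X-D/6-311+G(d,p), applied to the same structures. Here the step has a 21.3 kcal/mol barrier above the reactant at its lowest located minimum, in electronic energy at ωB97X-D/6-311+G(d,p)//B3LYP-D3(BJ)/def2-SVP in the gas phase. For the two ends, this level leads to a reaction energy of -26.7 kcal/mol between the reactant and the product, each at its lowest located minimum, in electronic energy at ωB97X-D/6-311+G(d,p)//B3LYP-D3(BJ)/def2-SVP in the gas phase. What is the shift in the barrier this time? In electronic energy in the gas phase, the change from B3LYP-D3(BJ)/def2-SVP to ωB97X-D/6-311+G(d,p)//B3LYP-D3(BJ)/def2-SVP raises the barrier, counted from the reactant at its lowest located minimum, by 7.4 kcal/mol. Outside that comparison, ωB97M-V/def2-TZVP, which benchmarks usually find more accurate, gives this step a barrier of 25.3 kcal/mol and a reaction energy of -21.2 kcal/mol on the same geometries.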